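`COC(=O)C[C:1](=[CH2:6])[CH2:8][N+:3](C)(C)[O-:7]>>COC(=O)C[C:1]([CH2:6][O:7][N:3](C)C)=[CH2:8]`

`CCC(=O)[C:1](=[CH2:6])[CH2:8][N+:3](C)(C)[O-:7]>>CCC(=O)[C:1]([CH2:6][O:7][N:3](C)C)=[CH2:8]`

As drawn, from left to right, either reaction is a [2,3]-Meisenheimer rearrangement of an allylic amine oxide.

The single change between the two structures is the group on C1: the (methoxycarbonyl)methyl member has a methylene carbon bonded to C1, and that carbon bears a methyl ester; the propanoyl member has a ketone carbonyl carbon bonded directly to C1, and that carbon bears an ethyl group. All other atoms are common to both reactants. In each, N3 carries the formal positive charge and is bonded to two methyl groups, to O7, which carries the formal negative charge, and to the methylene carbon C8. C8 is bonded to C1, and C1 is double-bonded to the terminal methylene carbon C6. In both reactions, C6-O7 forms and C8-N3 breaks. C1-C8 rises to a double bond, and C6-C1 drops to a single bond. The varied group therefore stands on the central carbon of the three-carbon unit, next to C6 and C8, the two carbons that gain or lose a bond to a heteroatom. C1 keeps the same three carbon neighbours. Each product is an uncharged hydroxylamine ether, in which O7 links C6 to N3, N3 keeps its two methyl groups, and C8 is a terminal methylene carbon.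

A gap is called only where it is larger than 1.0 kcal/mol; both media use one set of geometries, optimised in the gas phase; either member's barrier starts from the reactant at its lowest located minimum; the numbers compared are electronic energies at B3LYP-D3(BJ)/def2-SVP. The (methoxycarbonyl)methyl member comes to a barrier of 13.1 kcal/mol in the gas phase, the propanoyl member to one of 10.0 kcal/mol: the two lie 3.1 kcal/mol apart, and the propanoyl member has the lower barrier. The (methoxycarbonyl)methyl member's barrier stands at 18.2 kcal/mol and the propanoyl member's at 14.2 kcal/mol in a conductor-like polarizable continuum model of acetonitrile: the two lie 4.0 kcal/mol apart, and the propanoyl member has the lower barrier. The change from the gas phase to the conductor-like model of acetonitrile moves the (methoxycarbonyl)methyl member's barrier by +5.1 kcal/mol and the propanoyl member's by +4.2 kcal/mol; the gap, the propanoyl member's barrier less the (methoxycarbonyl)methyl member's, goes from -3.1 kcal/mol to -4.0 kcal/mol: a move of 0.9 kcal/mol. For the 196 pairs counted in this class, which 103 reactions make up, a single barrier moves by a median of 4.2 kcal/mol, the gap of a pair by a median of 0.8 kcal/mol, signs left aside; eight of ten gaps stay within 1.4 kcal/mol; of the 110 pairs whose gap is called in the gas phase, the order in the conductor-like model of acetonitrile is the same in 99, the reverse in none and too close to call in 11; this pair is one of those counted. With a further pair of the class in view, the gap in the gas phase stands for the gap in the conductor-like model of acetonitrile, give or take 1.4 kcal/mol in eight cases of ten; the barriers themselves move at least twice as far: 4.2 kcal/mol in the median against 0.8 kcal/mol; how true the continuum model is lies outside these numbers. This pair's own move of the gap, 0.9 kcal/mol, lies within the 1.4 kcal/mol that covers eight cases of ten; the propanoyl member has the lower barrier in the gas phase and in the conductor-like model of acetonitrile alike: the order holds.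

How often such an estimate holds was counted on some computed cases of the class; for further cases it may hold less often.

B3LYP-D3(BJ)/def2-SVP puts the gas-phase barriers too low: on the same geometries ωB97M-V/def2-TZVP gives 24.8 kcal/mol for the (methoxycarbonyl)methyl member and 17.3 kcal/mol for the propanoyl member.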